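`O=C[C:4]([CH:3]=[CH2:9])=[CH2:5].N#Cc1cccc([CH:1]=[O:8])c1`

Both reactions join the same aldehyde, `N#Cc1cccc(C=O)c1`, to a butadiene that carries one group on C4. In the formyl member the diene is `C=CC(=C)C=O`, and in the methoxy member it is `C=CC(=C)OC`. The formyl reaction, drawn with its reacting atoms labelled, is `O=C[C:4]([CH:3]=[CH2:9])=[CH2:5].N#Cc1cccc([CH:1]=[O:8])c1>>N#Cc1cccc([C@H:1]2[CH2:9][CH:3]=[C:4](C=O)[CH2:5][O:8]2)c1`. Two bonds form, C9-C1 and C5-O8, and a ring of six atoms closes. The varied group stands on C4, an atom that forms no new bond of its own, right next to C5, where O8 attaches. The other new bond closes at C9, with C3 between it and C4.

What should each group do to this pairing of atoms? The forecaster reasoned that a formyl group on C4 would make C5 the electrophilic end of the diene. The aldehyde oxygen should then add to C5 and the carbonyl carbon C1 to C9. The forecaster expected both new bonds to run with the polarity set by the group. The forecaster reasoned that a methoxy group on C4 would turn C5 into the nucleophilic end. That end should still meet the oxygen and work against the polarization the bonds need. The forecaster expected the formyl member to have the lower barrier and put a figure on the gap.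

What follows is electronic energy at ωB97M-V/def2-TZVP on geometries from B3LYP-D3(BJ)/def2-SVP in the gas phase, with each barrier counted from the separated molecules, wherever nothing else is named. The members are compared by their exo transition states, and the endo ones are left out. The blind forecast that the formyl member would have the lower barrier holds: the barrier in electronic energy above the separated molecules at ωB97M-V/def2-TZVP//B3LYP-D3(BJ)/def2-SVP in the gas phase for the methoxy member, 30.7 kcal/mol, is higher than that for the formyl member, 22.6 kcal/mol. As to the size of the gap, the blind forecast of 3.0 kcal/mol for the gap by which the formyl member would lie below the other, both barriers taken in electronic energy above the separated molecules at ωB97M-V/def2-TZVP//B3LYP-D3(BJ)/def2-SVP in the gas phase, came out 5.1 kcal/mol too small.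

Put as one figure, the barrier in electronic energy above the separated molecules at ωB97M-V/def2-TZVP//B3LYP-D3(BJ)/def2-SVP in the gas phase of the formyl member lies 8.1 kcal/mol below that of the methoxy member. Beside that stands a second pair of barriers: the barrier in electronic energy above the separated molecules at B3LYP-D3(BJ)/def2-SVP in the gas phase for the methoxy member, 24.8 kcal/mol, is higher than that for the formyl member, 17.2 kcal/mol. And where does each step end? The reaction energy in electronic energy between the separate, relaxed molecules of the two sides at ωB97M-V/def2-TZVP//B3LYP-D3(BJ)/def2-SVP in the gas phase for the methoxy member, -25.3 kcal/mol, is higher than that for the formyl member, -29.1 kcal/mol.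

Next come the transition states of the two members. Charges are IAO charges and bond orders are Wiberg bond orders in the IAO basis, at B3LYP-D3(BJ)/def2-SVP. The transition state is central in both members. C9-C1 and C5-O8 are about equally far along at the transition state of the methoxy member. Across the pair, the two members are about the same in the mean share of their change in bond order that the two forming bonds have made, the charge on C9 and the synchronicity, all at the transition state.

The charges on the reacting atoms remain, starting from C5, the atom beside the varied group. The charge on C5 at the transition state of the formyl member, -0.09 e, is more positive than that at the transition state of the methoxy member, -0.18 e. The partner of C5 in its new bond is O8, and there the charge on O8 at the transition state of the methoxy member, -0.43 e, is more negative than that at the transition state of the formyl member, -0.40 e. At the other new bond, on the carbonyl carbon, the charge on C1 at the transition state of the formyl member, 0.15 e, is more positive than that at the transition state of the methoxy member, 0.12 e.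

Which of these charges goes with the barrier in this pair?

In this pair the lower barrier in electronic energy above the separated molecules at ωB97M-V/def2-TZVP//B3LYP-D3(BJ)/def2-SVP in the gas phase goes with the less negative charge on C5 at the transition state.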